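Which bonds have to be made and which broken in `CO[C:2]1=[CH:9][C:5](=O)[C@H:6]1C(C)C>>CO/[C:2]([CH:9]=[C:5]=O)=[CH:6]\C(C)C`?

The step drawn here, read from left to right, is an electrocyclic ring opening of a cyclobutenone to a vinylketene.

One bond breaks: C5-C6, a ring bond of the reactant. No two atoms that stand unbonded in the reactant become bonded in the product. Every other change lies in a bond that is already there.

What is the reactant, atom by atom? It is a four-membered carbon ring of C2, C9, C5 and C6. C2 and C9 are joined by the ring double bond. C2 bears a methoxy group through its oxygen, and C9 bears one hydrogen. C5 is the ring carbonyl carbon, bonded to C9 and C6, with its oxygen outside the ring. C6 is the saturated ring atom: it bears one hydrogen and an isopropyl group, it is bonded to C2 and C5, and it is the one stereocentre of the molecule.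

Which bonds between these atoms change their order? There are three. C9-C2 drops to a single bond. C5-C9 rises to a double bond. C2-C6 rises to a double bond.

What is new in the product? The ring is gone, and an open chain of four carbons runs from C5 through C9 and C2 to C6. C5 is now a ketene carbon, with two double bonds and no hydrogen. C6 bears its hydrogen, its isopropyl group and the new double bond to C2, and the stereocentre is gone. That double bond is drawn with a defined geometry: the methoxy group on C2 and the isopropyl group on C6 stand on the same side.

Gas phase, electronic energies, barriers from the reactant at its lowest located minimum; the geometries come from B3LYP-D3(BJ)/def2-SVP.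

+2.9 kcal/mol: by so much this step's barrier moves from B3LYP-D3(BJ)/def2-SVP, 24.9 kcal/mol, to ωB97M-V/def2-TZVP, 27.8 kcal/mol.

Of its class 578 steps are computed alike: for them that move has a median of +3.4 kcal/mol, and eight of ten lie between +2.4 kcal/mol and +4.4 kcal/mol: this step lies inside that span.

For a next step of this class computed alike: add the class's median to the barrier at B3LYP-D3(BJ)/def2-SVP and allow for 1.0 kcal/mol: so near the sum came to the barrier at ωB97M-V/def2-TZVP in eight of ten or more of these steps.

On this step itself 24.9 kcal/mol with the median added gives 28.3 kcal/mol, 0.5 kcal/mol from the 27.8 kcal/mol at ωB97M-V/def2-TZVP: within that allowance.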